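`C/[CH:5]=[C:4](\N)[C:7](O)=[O:1]`

Let us start with the ring in which the bonds change: O1, C7, C4 and C5, four atoms that make up the ring of reacting atoms at the saddle point. On the board we have the reactant `C/[CH:5]=[C:4](\N)[C:7](O)=[O:1]`. C7 is the acid carbon, and it carries the carbonyl oxygen O1 and a hydroxyl group. C4 carries the amino group, and C5 carries a methyl group and a hydrogen. In the product `C[CH:5]1[O:1][C:7](O)=[C:4]1N` O1 is joined to C5. So C5-O1 forms. C4-C5 drops to a single bond, C7-C4 rises to a double bond, and C7-O1 drops to a single bond. The drawing tells us that much.

What the drawing leaves open is the height of the climb. How high is the barrier, and how much does the number move when we change the level while keeping the structures? Before any number goes on the board we fix our convention: barriers are counted from the minimum at the reactant end of the path; unless something else is named they are given in electronic energy, in the gas phase, at B3LYP-D3(BJ)/def2-SVP.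

For the climb to the saddle point the calculation gives a barrier of 64.6 kcal/mol in electronic energy above the minimum at the reactant end of the path at B3LYP-D3(BJ)/def2-SVP in the gas phase. And where do we land on the other side? For the product end the calculation gives a reaction energy of 48.5 kcal/mol in electronic energy between the minima at the two ends of the path at B3LYP-D3(BJ)/def2-SVP in the gas phase.

Now we turn to the second level on our list. The calculation then gives a barrier of 64.1 kcal/mol in electronic energy above the minimum at the reactant end of the path at B3LYP/def2-SVP//B3LYP-D3(BJ)/def2-SVP in the gas phase. As for the shift, at B3LYP-D3(BJ)/def2-SVP, in electronic energy, the D3(BJ) dispersion term moves the barrier, counted from the minimum at the reactant end of the path, by 0.5 kcal/mol, which counts as about the same. For the product end the calculation gives a reaction energy of 47.7 kcal/mol in electronic energy between the minima at the two ends of the path at B3LYP/def2-SVP//B3LYP-D3(BJ)/def2-SVP in the gas phase.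

Next we go to the third level on our list. Here the calculation gives a barrier of 62.2 kcal/mol in electronic energy above the minimum at the reactant end of the path at ωB97M-V/def2-TZVP//B3LYP-D3(BJ)/def2-SVP in the gas phase, and for the product end a reaction energy of 44.2 kcal/mol in electronic energy between the minima at the two ends of the path at ωB97M-V/def2-TZVP//B3LYP-D3(BJ)/def2-SVP in the gas phase. Set against the geometry's own level, going from B3LYP-D3(BJ)/def2-SVP to ωB97M-V/def2-TZVP//B3LYP-D3(BJ)/def2-SVP, in electronic energy in the gas phase, lowers the barrier, counted from the minimum at the reactant end of the path, by 2.3 kcal/mol.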